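The question is which bonds this step makes and changes at its labelled atoms, and where the step stands within its class. In the ketene `CS[CH:5]=[C:9]=O`, C5 carries a methylthio group and one hydrogen, and C9 is the central carbon of the ketene unit, doubly bonded to C5 and to its oxygen. In the aldehyde `CC(C)(C)OC[CH:7]=[O:1]`, C7 carries one hydrogen and a tert-butoxymethyl group, and O1 is its doubly bonded oxygen. The product drawn is `CS[C@H:5]1[C:9](=O)[O:1][C@@H:7]1COC(C)(C)C`. As drawn, from left to right, this step is a [2+2] cycloaddition of a ketene with a carbonyl compound to a beta-lactone. The product holds a four-membered ring. C5-C7 forms as a new carbon-carbon bond, joining the outer carbon of the ketene to the aldehyde carbon. C9-O1 forms as a new carbon-oxygen bond, and O1 becomes the ring oxygen. C5-C9 drops to a single bond, and C7-O1 drops to a single bond. Nothing leaves: every atom of both molecules stands in the product. On the product side, C9 bears O1 and its doubly bonded oxygen, as the ester carbonyl carbon of the ring. C5 and C7 are each drawn as a stereocentre. The comparison is of electronic energies in the gas phase; one set of geometries, optimised at B3LYP-D3(BJ)/def2-SVP, serves both levels; by reaction energy is meant the difference between the separate, relaxed molecules of the two sides. From M06-2X/def2-TZVP to ωB97M-V/def2-TZVP this step's reaction energy goes from -31.8 kcal/mol to -33.5 kcal/mol: a shift of -1.7 kcal/mol. Within the class, over 383 counted steps, the shift has a median of -1.7 kcal/mol, eight of ten from -2.2 kcal/mol to -1.2 kcal/mol; among those counted, this step lies inside that span. For a further step in this class, the reaction energy at ωB97M-V/def2-TZVP is estimated as the one at M06-2X/def2-TZVP less 1.7 kcal/mol, usually to within 0.5 kcal/mol, as far as that span reaches from the median; the margin is on the shift between the two levels alone, not on how accurate either level is. On this step -31.8 kcal/mol less 1.7 kcal/mol gives -33.5 kcal/mol, which is the value computed at ωB97M-V/def2-TZVP to the tenth.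

How often such an estimate holds was counted on some computed cases of the class; for further cases it may hold less often.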